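The bond that has to be broken in the reaction `C[CH:2]1[C:6](=O)[C:8](O)=[C:1]1O>>C/[CH:2]=[C:1](\O)[C:8](O)=[C:6]=O` is C2-C6; no bond between two atoms not already joined has to be made. What is called its class here: steps of two public data sets, computed anew, whose bonds form, break and change in order between the same elements and in the same pattern as this one's. The reactant is a cyclobutenone, a four-membered carbon ring made up of C2, C6, C8 and C1. C6 is the ketone carbon of this ring and carries its oxygen by a double bond. C8 and C1 are the two alkene carbons, joined by the drawn double bond, and each bears a hydroxy group. C2 is the one saturated ring carbon: it carries a methyl group and a hydrogen, and it is bonded to C6 and to C1. Both structures are neutral as drawn, with no formal charge on any atom, and the product is an isomer of the reactant. One bond breaks: C2-C6, the ring bond between the saturated carbon and the ketone carbon. C8-C1 drops to a single bond, while C2-C1 rises to a double bond and C8-C6 rises to a double bond. At the saddle point the reacting atoms C2, C6, C8 and C1 form a ring of four atoms. No hydrogen changes its carbon, and no carbon-oxygen bond stands among the bonds that change. The product is an open chain with two new double bonds: C2-C1 links the carbon bearing the methyl group and one hydrogen to the hydroxy-bearing C1, and C8-C6 makes C6 the carbon of a ketene. As drawn, the methyl group on C2 and the hydroxy group on C1 stand cis across C2-C1. Barriers from the minimum at the reactant end of the path, in electronic energy, in the gas phase, on geometries optimised at B3LYP-D3(BJ)/def2-SVP. 28.7 kcal/mol at M06-2X/def2-TZVP, 29.2 kcal/mol at ωB97M-V/def2-TZVP: this step's barrier moves by +0.5 kcal/mol between the two. Over 40 steps of the class, computed alike, that change has a median of +0.7 kcal/mol; its middle eight tenths run from 0.0 kcal/mol to +1.0 kcal/mol: this step lies inside that span. The barrier at M06-2X/def2-TZVP with the class's median added came within 0.7 kcal/mol of the barrier at ωB97M-V/def2-TZVP in eight of ten or more of these steps: allow for as much on a next step of the class. This step's own sum, 29.4 kcal/mol, misses its barrier at ωB97M-V/def2-TZVP by 0.2 kcal/mol: within the allowance; without the median added the miss is 0.5 kcal/mol; this step is itself among the 40 steps counted.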